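What the forecaster had: the structures, the bonds that change, the level, the medium and the question. What it lacked: every number of the calculation.

The step as drawn: `c1cc(Cc2n(nc(C(N[C@H]3COc4cc[cH:1][cH:8][c:7]4N(C3=S)C)=O)n2)[C@@H]2CNCC2)ccc1.F[C:3](F)F>>O1C[C@H](NC(=O)c2nn(c(n2)Cc2ccccc2)[C@H]2CCNC2)C(N([C:7]2[C@H:8]([CH:1]=CC=C21)[C:3](F)(F)F)C)=S`. The drawing shows an addition of a small carbon radical to a ring carbon of a six-membered aromatic ring.

Reading the labels: C3 is the carbon with three fluorines. C8 is a ring carbon with one hydrogen, flanked by C1 and C7. C7 carries the ring nitrogen with the methyl group, and the neighbouring ring carbon carries the ring oxygen. One bond forms, C8-C3, and none breaks. In the product C8 holds both its hydrogen and the trifluoromethyl group. C8-C7 and C1-C8 are the ring bonds to watch.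

The forecaster pictured the trifluoromethyl radical as electrophilic and the ring as electron rich. It reasoned that this polarity match should leave only a small electronic barrier. The forecaster thought the thioamide would turn the nitrogen partly out of conjugation, so the electronic barrier should stay above zero. The forecaster reasoned that entropy would dominate the free energy barrier, because two species joining into one would give up translational and rotational freedom. It expected that entropy cost plus the small electronic part to give the barrier. The forecaster judged the step exothermic with a low intrinsic barrier, so the transition state should be early. It expected the forming C8-C3 bond to be long there, well beyond a normal single bond.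

Now the calculation. Both energies and geometries were produced by a neural network potential named OrbMol v2. The scale is gas-phase free energy (1 atm, 298 K, low modes treated after Grimme), from the separated molecules.

Height comes first, and for this addition the calculation shows a barrier of 14.8 kcal/mol. The blind guess of 12.0 kcal/mol for the barrier was 2.8 kcal/mol too low. For the step as a whole, the two sides are separated by a -10.2 kcal/mol reaction energy between the separated, relaxed molecules of the two sides. A single initial conformer lies behind the barrier.

Now the geometry, ring bonds to begin with. One ring bond at C8 shows C8-C7 measuring 1.39 Å at the start of the path, a C8-C7 distance of 1.41 Å in the transition structure and a C8-C7 distance of 1.50 Å in the path's last minimum. The other one shows C1-C8 at 1.39 Å at the path's start, a C1-C8 distance of 1.41 Å at the saddle point and a C1-C8 distance of 1.50 Å at the end of the path.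

Last comes the new bond. The product has C8-C3 measuring 1.54 Å at the path's product end. The saddle point has a C8-C3 length of 2.19 Å in the transition structure. The forecast of 2.32 Å for C8-C3 proved 0.13 Å too long. The potential aims to copy ωB97M-V in def2-TZVPD. One shift fitted to DFT on steps of this kind raised the energy of the separated reactants by four tenths of a kcal/mol.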